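`FC(F)(F)[C@H:7]([C@H:1](c1ccccc1)[CH:3]=[CH2:4])[CH:6]=[CH2:9]`

Let us start with what stands on the board. C1 carries a phenyl group, C7 carries a trifluoromethyl group, and these two carbons are bonded to each other. C1 also holds the alkene carbons C3 and C4, and C7 holds the alkene carbons C6 and C9. Here is the step as drawn: `FC(F)(F)[C@H:7]([C@H:1](c1ccccc1)[CH:3]=[CH2:4])[CH:6]=[CH2:9]>>FC(F)(F)/[CH:7]=[CH:6]/[CH2:9][CH2:4]/[CH:3]=[CH:1]\c1ccccc1`. We read off that C4-C9 forms and that C1-C7 breaks. In the drawing, C3-C1 rises to a double bond and C7-C6 rises to a double bond. C4-C3 drops to a single bond, and C6-C9 drops to a single bond.

The step drawn here, read from left to right, is a Cope rearrangement.

The forecaster reasoned that the phenyl group would stabilise radical-like character at C1. The forecaster thought that the trifluoromethyl group beside the phenyl group would compress the reactant around C1-C7, and that stretching this bond would relieve the compression. Both effects should make C1-C7 change before C4-C9 along the path. The forecaster expected the barrier to fall below that of an unsubstituted hexadiene. It reasoned that the phenyl group would stabilise the transition state and that the two neighbouring groups would destabilise the reactant. The forecaster judged that the transition state would be central overall. It expected one saddle with no intermediate and a path in one stage.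

Now we walk the path from the reactant end. What follows is electronic energy at B3LYP-D3(BJ)/def2-SVP in the gas phase, with each barrier counted from the minimum at the reactant end of the path, wherever nothing else is named. Bond orders are Wiberg bond orders in the IAO basis and charges are IAO charges. The two bonds to watch are C4-C9 and C1-C7. 3% of the way along the stretch of the path in which the bonds change, the electronic energy at B3LYP-D3(BJ)/def2-SVP in the gas phase lies 12.0 kcal/mol above the minimum at the reactant end of the path; C4-C9 measures 2.68 Å (bond order 0.05), C1-C7 measures 1.65 Å (0.88).

Where does the transition state lie? The transition state lies at 50% of the stretch of the path in which the bonds change. What do C4-C9 and C1-C7 measure there? 50% of the way along the stretch of the path in which the bonds change, the electronic energy at B3LYP-D3(BJ)/def2-SVP in the gas phase lies 29.5 kcal/mol above the minimum at the reactant end of the path; C4-C9 measures 2.23 Å (bond order 0.37), C1-C7 measures 2.17 Å (0.41). As for the place of the saddle, the blind forecast that the transition state would be central holds: at the transition state the two forming and breaking bonds stand, on average, at 47% of their change in bond order; under 40% counts as early and over 60% as late, so it is central; the per cent of the stretch measures something else, the place on the way.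

How high is the saddle? The calculation comes to a barrier of 37.8 kcal/mol at ωB97M-V/def2-TZVP//B3LYP-D3(BJ)/def2-SVP in the gas phase, in electronic energy, above the minimum at the reactant end of the path. We write beside it a barrier of 29.5 kcal/mol at B3LYP-D3(BJ)/def2-SVP in the gas phase, in electronic energy, above the minimum at the reactant end of the path. The blind forecast of 28.0 kcal/mol for the barrier in electronic energy above the minimum at the reactant end of the path at B3LYP-D3(BJ)/def2-SVP in the gas phase lies 1.5 kcal/mol under the calculated value and counts as a hit.

Where along the stretch does each of our two bonds reach the midpoint of its change? C1-C7 is half changed at 45% of the stretch of the path in which the bonds change, and C4-C9 is half changed at 58% of that stretch. On the sequence of the two bonds: the blind forecast that C1-C7 would change before C4-C9 along the path has the numbers leaning in its favour: they put C1-C7 ahead, though not by enough on every measure for a firm call. Turning to the profile as a whole, the forecast that the path would run in one stage holds: the path runs in one stage.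

We go over to the other side of the saddle and read C4-C9 and C1-C7 there. 97% of the way along the stretch of the path in which the bonds change, the electronic energy at B3LYP-D3(BJ)/def2-SVP in the gas phase lies 8.1 kcal/mol above the minimum at the reactant end of the path; C4-C9 measures 1.63 Å (bond order 0.92), C1-C7 measures 2.57 Å (0.05). From the point at 97% of that stretch the energy has 14.0 kcal/mol yet to fall to the minimum at the product end of the path. The step carries a -5.9 kcal/mol reaction energy at B3LYP-D3(BJ)/def2-SVP in the gas phase, in electronic energy, between the minima at the two ends of the path.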